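Note for later, starting at the reacting atoms in `C[BH-:9](C)/[O+:7]=[CH:3]/C>>C[B:9](C)[O:7][CH2:3]C`: B9 carries two methyl groups, H9 and O7, and has a formal negative charge; O7 has a formal positive charge and a double bond to C3; C3 carries one methyl group and one hydrogen of its own. The reactant is a single molecule, acetaldehyde bound through its oxygen O7 to the boron of dimethylborane. In this step H9 moves from boron to carbon: B9-H9 breaks, H9-C3 forms, and C3-O7 drops to a single bond. The product is ethoxydimethylborane. New in it: C3 bears the former H9 as its second hydrogen and is the methylene carbon of an ethoxy group, O7 has single bonds to C3 and B9, B9 bears two methyl groups and O7, and the formal charges are gone.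

This reaction's class has a card (a summary in numbers, counted over reactions of one class), which rests on 33 reactions of our own computing; each is, as drawn, a hydride shift from boron to carbon in the Lewis adduct of a borane and a carbonyl compound; they all start from the adduct of an aldehyde whose formyl group stands on a saturated carbon or an aromatic ring, or a ketone, and borane or dimethylborane, and have their barrier counted from that adduct, not from the free reactants. The level is ωB97M-V/def2-TZVP//B3LYP-D3(BJ)/def2-SVP in the gas phase, the energies are electronic, and a barrier counts from the minimum at the reactant end of the path. 13.2 kcal/mol is the card's median barrier, and 10.3 kcal/mol to 14.2 kcal/mol holds eight of ten of its barriers. Estimating each member by the median of all the others gives a mean absolute error of 1.3 kcal/mol, and 82% of the members come out within two kcal/mol. Left out in its turn, this reaction is given 13.3 kcal/mol. The barrier that the calculation finds for this reaction is 9.9 kcal/mol. That lies under the lower end of the span of the card's middle eight tenths. The estimate stands 3.4 kcal/mol too high, which is larger than the 1.3 kcal/mol that the card errs by on the mean. At the saddle point, H9-C3: between 1.92 Å and 2.11 Å in eight of ten of the card's reactions, 1.99 Å by the card's estimate, 1.93 Å in the calculation; B9-H9: between 1.24 Å and 1.26 Å in eight of ten of the card's reactions, 1.25 Å by the card's estimate, 1.26 Å in the calculation.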